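Put yourself in the forecaster's chair. You can see the structures, the bonds that change, the level and the medium, and none of the numbers of the calculation. You have the reaction, drawn with labels on the reacting atoms: `C[C:3](=O)[O:4]/[CH:2]=[CH:5]\[CH:9]=[N:7]\c1cccnc1>>C[C:3](=O)[N:7](c1cccnc1)/[CH:9]=[CH:5]\[CH:2]=[O:4]`

As drawn, from left to right, this step is a 1,5-shift of an acyl group from oxygen to nitrogen.

Read the drawing from the left. The acetyl carbon C3 sits on O4, and O4 starts a chain through C2, C5 and C9 that ends at N7, the atom carrying the pyridine ring. On the right, C3 sits on N7, so N7-C3 forms and O4-C3 breaks. The double bonds shift as well: C2-O4 rises to a double bond and C9-C5 rises to a double bond, while N7-C9 drops to a single bond and C5-C2 drops to a single bond.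

What stays hidden from you? The height of the barrier, the lengths at the transition state and the look of that transition state are all missing from the drawing. So how would you reason toward them?

The forecaster reasoned that C3 could pass from oxygen to nitrogen in one concerted move, with the conjugated chain relaying the electrons. The forecaster judged the imine nitrogen a reasonable nucleophile that the pyridine ring would temper. The carbon-oxygen bond should be easy to break, since the oxygen would end up in a conjugated enal. The forecaster concluded that the barrier would reflect this balance between a tempered nucleophile and a good leaving oxygen. At the transition state the forming carbon-nitrogen bond should be long. The breaking carbon-oxygen bond should already be stretched, since conjugation would assist the departure of the oxygen. The forecaster expected a synchronous reorganization of the bonds, and it concluded that the transition state would be central.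

Now let us open the calculation, and take the energies to begin with. Energies are given in electronic energy at ωB97M-V/def2-TZVP//B3LYP-D3(BJ)/def2-SVP in the gas phase, unless something else is named, and a barrier is counted from the minimum at the reactant end of the path. The balance of the whole step comes to a -2.7 kcal/mol reaction energy in electronic energy between the minima at the two ends of the path at ωB97M-V/def2-TZVP//B3LYP-D3(BJ)/def2-SVP in the gas phase. The path itself carries an 11.7 kcal/mol barrier in electronic energy above the minimum at the reactant end of the path at ωB97M-V/def2-TZVP//B3LYP-D3(BJ)/def2-SVP in the gas phase. The blind forecast of 27.0 kcal/mol for the barrier in electronic energy above the minimum at the reactant end of the path at ωB97M-V/def2-TZVP//B3LYP-D3(BJ)/def2-SVP in the gas phase lies 15.3 kcal/mol over the calculated value.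

What about the geometry? Take the nitrogen side, where the optimised structures have an N7-C3 distance of 1.45 Å at the product end of the path and an N7-C3 distance of 1.84 Å at the transition state. The forecast of 1.95 Å for N7-C3 is 0.11 Å longer than the calculated value and counts as a hit.

And the oxygen side? There the computed path shows an O4-C3 distance of 1.39 Å at the reactant end of the path and an O4-C3 distance of 1.61 Å at the transition state. Turning to the bond that breaks, the forecast of 1.85 Å for O4-C3 is 0.24 Å longer than the calculated value.

Next come charges and bond orders. The charges are IAO charges and the bond orders are of Wiberg's kind, in the IAO basis, at B3LYP-D3(BJ)/def2-SVP. Look at the nitrogen, which has -0.27 e on N7 at the reactant end of the path and -0.18 e on N7 at the transition state. The oxygen carries -0.32 e on O4 at the reactant end of the path and -0.35 e on O4 at the transition state. The acetyl carbon has 0.54 e on C3 at the reactant end of the path and 0.51 e on C3 at the transition state.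

What do the bonds themselves tell you? The two that form and break carry an N7-C3 bond order of 0.47 and an O4-C3 bond order of 0.61. The chain takes part as well, with a C2-O4 bond order of 1.32 and a C5-C2 bond order of 1.50. Its remaining links have a C9-C5 bond order of 1.28 and an N7-C9 bond order of 1.57.

How far along is the step at that point? N7-C3 has made 48% of its change in bond order, and O4-C3 has made 37% of its change in bond order. The two forming and breaking bonds have made 42% of their change in bond order on average, with a synchronicity of 0.87 at the transition state. On the overall position of the saddle point on the path, the blind forecast that the transition state would be central holds: this is a central transition state.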